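What happens at the transition state of this ring-forming step when the group on the carbon that takes a new bond is methoxy in place of methyl?

Both members start from a five-membered ring that holds a diene, and both meet the same unsaturated aldehyde, `[CH2:1]=[CH:3]C=O`. The methyl member has the diene `C[C:8]1=[CH:2][CH:7]=[CH:6]C1`, and the methoxy member has the diene `CO[C:8]1=[CH:2][CH:7]=[CH:6]C1`. The diene runs through C8, C2, C7 and C6, and the varied group stands on C8, one of its two ends. That group therefore sits directly on a reacting atom, one that gains a bond.

Two bonds form: C8-C1 joins the diene to the methylene end of the aldehyde's alkene, and C6-C3 joins the other diene end to the carbon that carries the aldehyde group. In the same step, C2-C7 rises to a double bond, while C8-C2, C7-C6 and C1-C3 each drop to a single bond. The varied group stays on C8, now a bridgehead carbon.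

What does the exchange of this one group do to the barrier? The level is ωB97M-V/def2-TZVP//B3LYP-D3(BJ)/def2-SVP in the gas phase and the energies are given in electronic energy, unless something else is named; a barrier is counted from the separated molecules. In the calculation, going from the methyl member to the methoxy member raises the barrier in electronic energy above the separated molecules at ωB97M-V/def2-TZVP//B3LYP-D3(BJ)/def2-SVP in the gas phase by 1.3 kcal/mol, from 12.5 kcal/mol to 13.8 kcal/mol.

Where on the path does each transition state lie? By bond order is meant the Wiberg bond order in the IAO basis, at B3LYP-D3(BJ)/def2-SVP. For the position of the saddle point, the transition state is early in both members.

Attention turns next to the bond at the carbon that carries the group. How do the members compare in C8-C1, and how far has each new bond come? The two members are about the same in the C8-C1 distance, the share of its change in bond order that C8-C1 has made and the share of its change in bond order that C6-C3 has made, all at the transition state.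

Then comes the new bond at the other end of the diene. How long is C6-C3 in each member? C6-C3 at the transition state of the methyl member, 2.47 Å, is longer than that bond at the transition state of the methoxy member, 2.36 Å.

Which of the two new bonds has come further within each member? C8-C1 is further along than C6-C3 at the transition state of the methyl member. Turning to the other diene, at the transition state of the methoxy member, C6-C3 is less advanced than C8-C1.

Where does the step end? Each member closes to a bridged product, `C[C@]12C=C[C@H](C1)[C@@H](C=O)C2` for methyl and `CO[C@@]12C=C[C@@H](C1)[C@H](C=O)C2` for methoxy. Computed for these two products, the reaction energy in electronic energy between the separate, relaxed molecules of the two sides at ωB97M-V/def2-TZVP//B3LYP-D3(BJ)/def2-SVP in the gas phase for the methyl member, -28.5 kcal/mol, is lower than that for the methoxy member, -25.1 kcal/mol.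

How do the two barriers stand at the level of the optimised structures? In that calculation, the barrier in electronic energy above the separated molecules at B3LYP-D3(BJ)/def2-SVP in the gas phase for the methyl member, 6.8 kcal/mol, is lower than that for the methoxy member, 8.4 kcal/mol.

How does the barrier go with the C6-C3 distance at the transition state in this pair?

In this pair the lower barrier in electronic energy above the separated molecules at ωB97M-V/def2-TZVP//B3LYP-D3(BJ)/def2-SVP in the gas phase goes with the longer C6-C3 distance at the transition state.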